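Start with what sits around the reacting atoms. The reaction as drawn is `Clc1ccccc1-c1cc[c:3]([N:8]=[N+:5]=[N-:9])[n:6]c1>>Clc1ccccc1-c1cc[c:3]2[n:8][n:5][n:9][n:6]2c1`. C3 is a ring carbon that carries the azide group through N8, and its neighbour in the ring is N6, the pyridine nitrogen, which bears no substituent. So the azide stands right next to the ring nitrogen. On the other side of C3 lies a plain ring CH. Going the other way round from N6, a ring CH comes next, and the carbon beyond it bears the chlorophenyl group, with its chlorine on the carbon next to the one that joins the two rings. That aryl group stands on neither C3 nor N6.

The azide is a chain of three nitrogens, N8, N5 and N9, drawn with a formal plus charge on N5 and a formal minus charge on N9. N8 is the atom tied to the ring, and N9 is the free end of the chain. N9 and N6 are the two atoms that have to join. When they do, C3, N8, N5, N9 and N6 make up a new five-membered ring, which shares C3 and N6 with the pyridine ring. The product is drawn with no formal charges at all. One bond forms, N6-N9, and no atom enters or leaves, so reactant and product are isomers. This is a ring closure within one molecule, and no partner has to be found. How high is the barrier to this closure?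

Energies are electronic, at B3LYP-D3(BJ)/def2-SVP; the barrier is counted from the minimum at the reactant end of the path; each number in a solvent rests on single points at the gas-phase geometries and is set against the gas phase; 0.5 kcal/mol or less counts as about the same. The calculation gives the ring closure a barrier of 20.6 kcal/mol in the gas phase. N9 is the azide end and N6 the pyridine nitrogen. In the conductor-like model acetonitrile lowers the barrier by 1.4 kcal/mol and toluene lowers it by 0.7 kcal/mol. In SMD acetonitrile lowers the barrier by 2.2 kcal/mol and toluene lowers it by 1.4 kcal/mol. No bond at the chlorine changes in this step. The two continuum models part most for acetonitrile: SMD gives a barrier 0.8 kcal/mol lower than the conductor-like model. Charges are IAO charges. The labelled atoms are the ring carbon C3, the ring nitrogen N6 and the three azide nitrogens N8, N5 and N9; at them N6-N9 forms, C3-N8 gains double-bond character and N5-N9 changes its bond order. At the transition state the labelled atoms bear 0.37 e less charge, signs aside, than at the reactant end of the path. Of every 100 steps computed alike whose labelled atoms bear over 0.10 e less charge, signs aside, at the transition state, acetonitrile in the conductor-like model lowers the barrier in 31, leaves it about the same in 35 and raises it in 34: this step is one of the 31 with the lower barrier; in SMD acetonitrile lowers this step's barrier.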